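`C[C:7]#[C:9]C.C1CC([S:5][OH:6])C1>>C/[CH:7]=[C:9](\C)[S@:5](C1CCC1)=[O:6]`

`C[C:7]#[C:9]C.Fc1c(F)c(F)c([S:5][OH:6])c(F)c1F>>C/[CH:7]=[C:9](\C)[S@:5](c1c(F)c(F)c(F)c(F)c1F)=[O:6]`

Read from left to right, both reactions drawn here are of one class: each is a syn addition of a sulfenic acid to an alkyne over five centres, giving the vinyl sulfoxide.

Both reactions use the same alkyne, a four-carbon chain with the triple bond C7-C9 in the middle and one methyl group on each of those two carbons. Both partners also have the same working end: a sulfur, S5, carrying a hydroxyl group made up of O6 and its hydrogen, H6.

The bond changes are the same in the two reactions. C7-H6 forms, C9-S5 forms, and O6-H6 breaks. The hydrogen passes from oxygen to one alkyne carbon while the sulfur attaches to the other. O6 stays on S5, with S5-O6 going from a single to a double bond, and C7-C9 is a double bond in the product.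

The one thing changed is the group on S5. In the cyclobutyl member that group is a saturated four-membered carbon ring, bonded to sulfur through one ring carbon. In the pentafluorophenyl member it is a benzene ring bonded to sulfur through one carbon, with a fluorine on each of the other five ring carbons. Either way, the changed group stands directly on a reacting atom, one that forms a new bond.

In each product, C7 carries the former H6 and a methyl group, C9 carries a methyl group and S5, and S5 carries O6 and its cyclobutyl or pentafluorophenyl group.

The zero of both barriers is the separated molecules; no lower barrier is named where the two lie within 1.0 kcal/mol; all barriers here are electronic energies in the gas phase; both levels are asked on one set of geometries, optimised at B3LYP-D3(BJ)/def2-SVP.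

The barriers at B3LYP-D3(BJ)/def2-SVP are 10.8 kcal/mol for the cyclobutyl member and 12.9 kcal/mol for the pentafluorophenyl member: the two lie 2.1 kcal/mol apart, and the cyclobutyl member has the lower barrier.

At B3LYP-D3(BJ)/def2-TZVP the barrier is 12.5 kcal/mol for the cyclobutyl member and 14.4 kcal/mol for the pentafluorophenyl member, a gap of 1.9 kcal/mol with the cyclobutyl member as the lower.

The cyclobutyl member's barrier moves by +1.7 kcal/mol from B3LYP-D3(BJ)/def2-SVP to B3LYP-D3(BJ)/def2-TZVP, the pentafluorophenyl member's by +1.5 kcal/mol; with its sign, as the pentafluorophenyl member's barrier less the cyclobutyl member's, the gap reads +2.1 kcal/mol and then +1.9 kcal/mol: a move of 0.2 kcal/mol.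

Taking the counted pairs of the class together, 212 pairs of 169 reactions, by size, the median move is 1.8 kcal/mol for a barrier and 0.3 kcal/mol for a gap, and eight gaps of ten move by 0.6 kcal/mol or less; counted over the 99 pairs whose gap is called at B3LYP-D3(BJ)/def2-SVP: the same order at B3LYP-D3(BJ)/def2-TZVP in 86, the other order in none, too close to call in 13; the count holds this pair too.

As for a further pair of this class, take the gap at B3LYP-D3(BJ)/def2-SVP as the estimate of the gap at B3LYP-D3(BJ)/def2-TZVP, usually to within 0.6 kcal/mol; the barriers themselves move at least twice as far: 1.8 kcal/mol in the median against 0.3 kcal/mol; the 0.6 kcal/mol comes from the spread of the gaps' moves and holds nothing of the error of either level.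

Here the gap moves by 0.2 kcal/mol and so lies within the 0.6 kcal/mol that eight of ten keep; the pair's order holds: the cyclobutyl member has the lower barrier at B3LYP-D3(BJ)/def2-SVP and at B3LYP-D3(BJ)/def2-TZVP.

How often such an estimate holds was counted on some computed cases of the class; for further cases it may hold less often.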